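Could you walk me through this reaction of an amine borane with a carbonyl compound, from one end of the path to the other?

Gladly. Start at the reactant end of the path and look at the structures as drawn: `[BH3-:3][NH3+:4].CC(C)OC[C:1](C)=[O:2]>>[BH2:3][NH2:4].CC(C)OC[C@@H:1](C)[OH:2]`.

On the left stands `[BH3-:3][NH3+:4]`. B3 and N4 are bonded to each other, B3 carries a formal negative charge and N4 a formal positive charge. Each of these two atoms bears three hydrogens, and one on each will move: call them H3 on B3 and H4 on N4. Beside it stands `C[C:1](=[O:2])COC(C)C`. Its carbonyl carbon C1 is double-bonded to O2 and also bears a methyl group and a methylene group. The methylene group leads through an ether oxygen to an isopropyl group, and no bond changes in that part of the molecule.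

As drawn, from left to right, this step is a transfer of two hydrogens from an amine borane to a carbonyl group.

Now compare the two sides of the arrow. H3 leaves B3 and ends on C1, and H4 leaves N4 and ends on O2. Both hydrogens come from the amine borane, and they end on the two atoms of the carbonyl group, one on each. So two bonds form, H3-C1 and H4-O2, and two bonds break, B3-H3 and H4-N4. C1-O2 drops to a single bond. On the right stand `[BH2:3][NH2:4]`, with B3 and N4 drawn neutral, and `CC(C)OC[C@@H:1](C)[OH:2]`, where C1 bears the former H3 and O2 bears the former H4.

The drawings leave three questions open. Where on the path does the transition state lie, how high is it, and do H4-O2 and H4-N4 change together or one after the other?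

Two conventions come in here. The level is B3LYP-D3(BJ)/def2-SVP in the gas phase and the energies are given in electronic energy, unless something else is named; a barrier is counted from the complex of the two partners. By bond order is meant the Wiberg bond order in the IAO basis, by charge the IAO charge.

The place to stop at is on the climb. Read the four bonds to H3 and H4 there, the two that break and the two that form. At 24% of the stretch of the path in which the bonds change the electronic energy at B3LYP-D3(BJ)/def2-SVP in the gas phase is 13.1 kcal/mol above the complex of the two partners, with H4-O2 at 1.50 Å (bond order 0.18), H3-C1 at 1.63 Å (0.20), H4-N4 at 1.07 Å (0.71), B3-H3 at 1.26 Å (0.74).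

Next comes the top of the climb, and with it the question of where it lies. The transition state comes at 36% of the stretch of the path in which the bonds change, and judged by how far the bond changes have come, the transition state is early. The transition state has a 14.7 kcal/mol barrier in electronic energy above the complex of the two partners at B3LYP-D3(BJ)/def2-SVP in the gas phase, and beside it stands a 17.4 kcal/mol barrier in electronic energy above the complex of the two partners at ωB97M-V/def2-TZVP//B3LYP-D3(BJ)/def2-SVP in the gas phase.

How many stages does the path have? The path has a single stage.

Now take the two bonds at H4, one to N4 and one to O2. Along the path H4-O2 and H4-N4 change together, and at the transition state, H4-O2 and H4-N4 are about equally far along. The pair at H3, one bond to B3 and one to C1, is the next to read. At the transition state, B3-H3 and H3-C1 are about equally far along.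

Past the top, turn to the same four bonds again, on the other side of the transition state. At 50% of the stretch of the path in which the bonds change the electronic energy at B3LYP-D3(BJ)/def2-SVP in the gas phase is 5.5 kcal/mol above the complex of the two partners, with H4-O2 at 1.01 Å (bond order 0.66), H3-C1 at 1.17 Å (0.70), H4-N4 at 1.51 Å (0.22), B3-H3 at 1.54 Å (0.23). At 50% of that stretch the path is not yet at its end: the energy there lies 14.9 kcal/mol above the minimum at the product end of the path. The step comes with a reaction energy of -9.4 kcal/mol in electronic energy between the minima at the two ends of the path at B3LYP-D3(BJ)/def2-SVP in the gas phase.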